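Take `FC(F)(F)[C:5]1=[C:1](C(F)(F)F)[C@:9]2(c3ccccc3Cl)O[C@H:8]1[CH:2]=[CH:6]2>>FC(F)(F)[c:5]1[c:1](C(F)(F)F)[c:9](-c2ccccc2Cl)o[cH:8]1.[CH:6]#[CH:2]`, and start with the bonds you have to make and break: C9-C6 and C8-C2 break, and no bond forms between atoms that were apart on the left. The step drawn here, read from left to right, is a retro-Diels-Alder loss of an alkyne from a 7-oxanorbornadiene to a furan.

What do you have on the left? One bicyclic molecule: a six-membered carbon ring spanned by a single oxygen bridge, with two carbon-carbon double bonds in the ring. Now look at the two carbons that hold the bridge, since each of them loses a partner. C9 has four neighbours: the oxygen, C1, C6 and a phenyl ring with a chlorine ortho to the point of attachment. C8 also has four: the oxygen, C5, C2 and a hydrogen. What about the double bonds? C1-C5 carries a trifluoromethyl group at each end, and C2-C6 carries a hydrogen at each end.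

And on the right? You now have two molecules. One is a five-membered ring of four carbons and one oxygen. The other is the alkyne, the smallest there is, with a hydrogen on each of its two carbons, C2 and C6.

Which bonds change their order on the way across? In the new ring, C9-C1 and C5-C8 gain double-bond character, and C1-C5 drops to a single bond. In the departing fragment, C2-C6 rises to a triple bond.

One set of geometries, optimised at B3LYP-D3(BJ)/def2-SVP, serves both levels; by reaction energy is meant the difference between the separate, relaxed molecules of the two sides; all energies are electronic energies in the gas phase. This step's reaction energy reads 9.4 kcal/mol at M06-2X/def2-TZVP and 14.2 kcal/mol at ωB97M-V/def2-TZVP; that is a shift of +4.8 kcal/mol. Among the 242 steps counted for this class, the shift has its median at +4.5 kcal/mol; +3.7 kcal/mol to +5.5 kcal/mol holds eight of ten; this step, one of those counted, lies inside that span. As to a further step of the class, add 4.5 kcal/mol to the value at M06-2X/def2-TZVP, and the result estimates that step's reaction energy at ωB97M-V/def2-TZVP, usually to within 1.0 kcal/mol, that span's farthest reach from its median; the margin is on the shift between the two levels alone, not on how accurate either level is. Worked on this step, 9.4 kcal/mol plus 4.5 kcal/mol makes 13.9 kcal/mol; at ωB97M-V/def2-TZVP the calculation gives 14.2 kcal/mol, 0.3 kcal/mol away, inside the margin.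

How often such an estimate holds was counted on some computed cases of the class; for further cases it may hold less often.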